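`Br[C@@H:8]1[CH2:5][C:3](c2ccccc2)=[N:7]1`

C5-C8 breaks, C5-C3 rises to a double bond, N7-C8 rises to a double bond and C3-N7 drops to a single bond. The labelled reaction is `Br[C@@H:8]1[CH2:5][C:3](c2ccccc2)=[N:7]1>>Br/[CH:8]=[N:7]/[C:3](c1ccccc1)=[CH2:5]`. Every atom of the reactant stays in the product, and the two structures are isomers. The reactant, `Br[C@@H]1CC(c2ccccc2)=N1`, is a four-membered ring of three carbons and one nitrogen, with one double bond inside the ring. In the labelled drawing, `Br[C@@H:8]1[CH2:5][C:3](c2ccccc2)=[N:7]1`, the ring runs through C3, C5, C8 and N7. C3 is the imine carbon: it carries a phenyl group and no hydrogen, and it is bonded to C5 and N7. C5 is a methylene group between C3 and C8. C8 carries one bromine and one hydrogen, is bonded to N7, and is the one stereocentre of the drawn ring. N7 carries no substituent outside the ring. The phenyl group thus stands directly on the reacting atom C3, and the bromine directly on the reacting atom C8. The product, `C=C(/N=C/Br)c1ccccc1`, is an open chain, labelled `Br/[CH:8]=[N:7]/[C:3](c1ccccc1)=[CH2:5]`, that runs through C5, C3, N7 and C8. C5 is now a terminal methylene group with both of its hydrogens. C3 stands between C5 and N7 and still carries the phenyl group. C8 is the other end of the chain and still carries the bromine and its hydrogen. The stereocentre of the ring is gone from the drawn product, and the double bond between N7 and C8 is drawn in the (E) form, with the bromine and C3 on opposite sides of it.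

For this reaction's class there is a card, counted over 34 reactions that we computed ourselves; as drawn, each is a four-electron ring opening of a 1-azetine, and each has a path that joins its two ends; all of them are computed here along the path that forms the new stereogenic double bond in the (E) form, and start from a 2-phenyl-1-azetine with a group at position 4 or a 1-azetine with a group at position 3. At ωB97M-V/def2-TZVP//B3LYP-D3(BJ)/def2-SVP in the gas phase, all energies are electronic; a barrier counts from the minimum at the reactant end of the path. On the card the middle eight tenths of the barriers run from 27.8 kcal/mol to 36.4 kcal/mol, around a median of 33.6 kcal/mol. The card's test on itself: each member is left out in turn and given the median of the others; the mean absolute error is 2.9 kcal/mol, and 41% of the estimates lie within two kcal/mol. Made without this reaction, the estimate is 33.4 kcal/mol. Calculated, the barrier is 34.3 kcal/mol. That lies inside the span of the card's middle eight tenths. The estimate missed by 0.9 kcal/mol, too low; that is smaller than the card's mean error of 2.9 kcal/mol. At the saddle point, for C5-C8 the card's middle eight tenths run from 2.08 Å to 2.12 Å, the card's estimate is 2.10 Å, the calculated length 2.09 Å. The saddle point is central, judged by how far the bond changes have come.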